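Bonds in `C[C:7]#[N+:4][CH2-:6].C[C:1](C)=[N:2]CC#N>>C[C:7]1=[N:4][CH2:6][N:2](CC#N)[C:1]1(C)C`: C7-C1 forms, C6-N2 forms, and C1-N2 drops to a single bond. C6-N4 is drawn single on both sides of the arrow, so the drawing alone tells me nothing about it. Every atom-to-atom link in the reactants is still there in the product; the two new bonds are simply added to them.

The step drawn here, read from left to right, is a 1,3-dipolar cycloaddition of a nitrile ylide to an imine.

Now the partners, one at a time. The nitrile ylide is `[CH2-:6][N+:4]#[C:7]C`. Reading along its chain: a methyl group on C7, C7 triple-bonded to N4, N4 singly bonded to C6, and C6 a methylene end. N4 carries the formal plus charge, C6 the formal minus charge, and N4 has no other group on it. So the three-atom unit is C7, N4, C6, with N4 in the middle and the two carbons as its ends.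

The imine is `C[C:1](C)=[N:2]CC#N`. C1 is the imine carbon, double-bonded to N2. It bears two methyl groups and no hydrogen. N2 bears a cyanomethyl group, a methylene with a cyano group on it, so the cyano group stands one carbon away from N2. None of the bonds in that group is among the bonds that change.

Matching the ends: C7 pairs with C1, carbon to carbon, and C6 pairs with N2, carbon to nitrogen.

The product is `C[C:7]1=[N:4][CH2:6][N:2](CC#N)[C:1]1(C)C`, a five-membered ring running C7, N4, C6, N2, C1 and back to C7. In it C7 is double-bonded to N4 and keeps its methyl group. C6 is a methylene between the two ring nitrogens, and it is the one ring carbon with hydrogens on it. N2 has three single bonds: to C1, to C6 and to the cyanomethyl group. C1 keeps both methyl groups, so its four neighbours are C7, N2 and those two carbons. No formal charge is left anywhere in the drawn product.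

Energies are electronic, at B3LYP-D3(BJ)/def2-SVP in the gas phase, counted from the complex of the two partners; how far a bond has come means the share made of its change in Wiberg bond order between the path's two ends. The step has a barrier of 9.9 kcal/mol and a reaction energy of -53.2 kcal/mol. At the saddle point C7-C1 measures 2.18 Å (bond order 0.32) and C6-N2 measures 2.52 Å (bond order 0.20). At the saddle point the two forming bonds have come 27% of their way on the mean; its class, 31 steps computed alike, has a median of 26%, with eight of ten from 25% to 27%: this step lies at the upper edge of that span, within a point of its end. These steps split at their median reaction energy, -57.1 kcal/mol: the more downhill half has its saddle points at a median of 26%, the other half at 27%: within a point of each other: in this class the two halves do not part; this step is of the less downhill half. Beside two other classes computed alike, from the most downhill on, each with its median reaction energy and the median of how far the bonds have come at its saddle points: this step's class, 31 steps: -57.1 kcal/mol, 26%; a cycloreversion of a primary ozonide to a carbonyl oxide and a carbonyl compound, 32 steps: -10.1 kcal/mol, 54%; an azide-tetrazole ring closure, 385 steps: +0.9 kcal/mol, 36%. Within one point of the median of this step's class: there lie eight of ten or more of its steps, and so much a next step of the class has to allow for. At the more reliable ωB97M-V/def2-TZVP the median reaction energy for the azide-tetrazole ring closure would be about -5 kcal/mol in place of +0.9 kcal/mol, so over half of the steps counted for it are downhill, not uphill.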